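For `COc1ccc([C:1]#[N+:8][S-:3])cc1.C[C:2]#[C:7]Br>>COc1ccc(-[c:1]2[n:8][s:3][c:7](Br)[c:2]2C)cc1`, which bonds have to be made and broken: are C1-C2 and S3-C7 the new ones, and what becomes of C1-N8 and C2-C7?

As drawn, from left to right, this step is a 1,3-dipolar cycloaddition of a nitrile sulfide to an alkyne.

Yes, C1-C2 and S3-C7 are the two bonds that have to be made. C1-C2 joins the nitrile carbon of the nitrile sulfide to the alkyne carbon that bears the methyl group. S3-C7 joins the sulfur at the end of the nitrile sulfide to the alkyne carbon that bears the bromine. Nothing has to be broken outright: no two atoms bonded on the left stand apart on the right. What goes is the triple bond as drawn: C1-N8 is a triple bond on the left and a bond of the new ring on the right, and the same is true of C2-C7.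

Now the molecules themselves. On the left stands the nitrile sulfide, a benzene ring with a methoxy group at one carbon and, at the carbon opposite, the chain of C1, N8 and S3. C1 is bonded to the benzene ring and triply to N8. N8 carries a formal plus charge and S3 a formal minus charge. Beside it stands the alkyne, a chain of three carbons: a methyl group on C2, C2 triply bonded to C7, and a bromine on C7.

On the right stands one neutral molecule with no formal charges. It holds a five-membered ring of one sulfur, one nitrogen and three carbons. In that ring, C1 bears the methoxy-substituted benzene ring, C2 the methyl group and C7 the bromine.

By reaction energy is meant the difference between the separate, relaxed molecules of the two sides; only the level of the energy changes: the geometries are those of B3LYP-D3(BJ)/def2-SVP; the energies are electronic, in the gas phase.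

From B3LYP-D3(BJ)/def2-SVP to B3LYP-D3(BJ)/def2-TZVP this step's reaction energy goes from -78.8 kcal/mol to -76.8 kcal/mol: the reaction energy shifts by +2.0 kcal/mol.

Over 396 counted steps of this class, shifts run from +1.8 kcal/mol to +4.3 kcal/mol in eight cases of ten, with a median of +3.0 kcal/mol; this step is among those counted and lies inside that span.

As to a further step of the class, add 3.0 kcal/mol to its reaction energy at B3LYP-D3(BJ)/def2-SVP to estimate the one at B3LYP-D3(BJ)/def2-TZVP; the margin is 1.3 kcal/mol (how far the span above reaches from its median); such a margin covers the move from one level to the other and says nothing of the error left at the second.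

Applied to this step, the rule turns -78.8 kcal/mol into -75.8 kcal/mol (plus 3.0 kcal/mol); the value computed at B3LYP-D3(BJ)/def2-TZVP is -76.8 kcal/mol, a gap of 1.0 kcal/mol, inside the margin. B3LYP-D3(BJ)/def2-TZVP puts this step's reaction energy too high: on the same geometries ωB97M-V/def2-TZVP gives -86.0 kcal/mol.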